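The two reactions are drawn as `Fc1cc(F)cc(/[CH:9]=[S+:5]/[O-:6])c1.FC(F)(F)[C:1]#[CH:7]>>Fc1cc(F)cc([C@H:9]2[S:5][O:6][CH:7]=[C:1]2C(F)(F)F)c1` and `CC(C)/[CH:9]=[S+:5]/[O-:6].FC(F)(F)[C:1]#[CH:7]>>CC(C)[C@H:9]1[S:5][O:6][CH:7]=[C:1]1C(F)(F)F`. In each, a chain of carbon C9, sulfur S5 and oxygen O6 meets the alkyne `[CH:7]#[C:1]C(F)(F)F`, in which C1 bears the trifluoromethyl group and C7 a hydrogen. The one change is the group on C9: a 3,5-difluorophenyl ring in one member and an isopropyl group in the other. That group therefore sits directly on an atom that gains a bond, for C9-C1 forms. O6-C7 forms at the other end of the chain, in the same step. The product is drawn with a five-membered ring of C9, S5, O6, C7 and C1.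

The forecaster reasoned that the aryl ring would conjugate with the carbon-sulfur double bond in the reactant. It expected that conjugation to be largely lost as C9 began to pyramidalize. The forecaster thought that the two fluorines would lower the occupied orbital of the dipole, which would widen its gap to the empty orbital of the alkyne. The isopropyl group was expected to act as a mild donor and to narrow that gap. Its penalty near C1 was expected to be small. The forecaster concluded that the isopropyl member would have the lower barrier, and the forecaster guessed the size of the gap as well.

What follows is electronic energy at ωB97M-V/def2-TZVP on geometries from B3LYP-D3(BJ)/def2-SVP in the gas phase wherever nothing else is named, with each barrier counted from the separated molecules. The blind forecast that the isopropyl member would have the lower barrier does not hold: the barrier in electronic energy above the separated molecules at ωB97M-V/def2-TZVP//B3LYP-D3(BJ)/def2-SVP in the gas phase for the isopropyl member, 16.2 kcal/mol, is higher than that for the 3,5-difluorophenyl member, 14.9 kcal/mol. The blind forecast of 2.5 kcal/mol for the gap by which the isopropyl member would lie below the other, both barriers taken in electronic energy above the separated molecules at ωB97M-V/def2-TZVP//B3LYP-D3(BJ)/def2-SVP in the gas phase, came out 3.8 kcal/mol too large. From one member to the other, the barrier in electronic energy above the separated molecules at ωB97M-V/def2-TZVP//B3LYP-D3(BJ)/def2-SVP in the gas phase of the 3,5-difluorophenyl member lies 1.3 kcal/mol below that of the isopropyl member.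

At the transition states, the atom to look at is C9, the carrier of the change, with its new bond to C1. Bond orders are Wiberg bond orders in the IAO basis, at B3LYP-D3(BJ)/def2-SVP. How far has C9-C1 come in each member, measured against O6-C7? O6-C7 and C9-C1 are about equally far along at the transition state of the 3,5-difluorophenyl member, and at the transition state of the isopropyl member, O6-C7 and C9-C1 are about equally far along. Across the pair, the two members are about the same in the mean share of their change in bond order that the two forming bonds have made, the share of its change in bond order that C9-C1 has made, the share of its change in bond order that O6-C7 has made and the synchronicity, all at the transition state. As for the place on the path, the transition state is early in both members.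

The products give the end of the step: the reaction energy in electronic energy between the separate, relaxed molecules of the two sides at ωB97M-V/def2-TZVP//B3LYP-D3(BJ)/def2-SVP in the gas phase for the isopropyl member, -61.2 kcal/mol, is lower than that for the 3,5-difluorophenyl member, -59.9 kcal/mol. The level used for the geometries has its own pair of barriers: the barrier in electronic energy above the separated molecules at B3LYP-D3(BJ)/def2-SVP in the gas phase for the isopropyl member, 5.0 kcal/mol, and that for the 3,5-difluorophenyl member, 4.8 kcal/mol, are about the same.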